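In `C[C:5]#[N+:6][CH2-:2].CCC[C:4]#[N:7]>>CCC[C:4]1=[N:7][CH2:2][N:6]=[C:5]1C` two bonds have to be made, C5-C4 and C2-N7. What has to give way? Nothing is drawn as breaking; the bond C4-N7, triple in `CCC[C:4]#[N:7]`, stands double in the product, and C5-N6 likewise goes from triple to double. In `[CH2-:2][N+:6]#[C:5]C` the methylene carbon C2 carries the formal negative charge and N6 the formal positive one, while C5 bears a methyl group. The product `CCC[C:4]1=[N:7][CH2:2][N:6]=[C:5]1C` has a five-membered ring of C4, N7, C2, N6 and C5, with the propyl chain on C4 and the methyl group on C5.

The step drawn here, read from left to right, is a 1,3-dipolar cycloaddition of a nitrile ylide to a nitrile.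

The saddle point of this step and the minima on both sides were optimised at B3LYP-D3(BJ)/def2-SVP, and each other level here is a single point on those geometries. A careful reader now has to ask several things. How far does the barrier differ from level to level, and in which direction? What is its height at each level? And what of the reaction energy?

Energies are given in electronic energy at B3LYP-D3(BJ)/def2-SVP in the gas phase, unless something else is named, and a barrier is counted from the separated molecules.

The shifts have to be known before the barriers, so they are taken one at a time. In the calculation, set against B3LYP-D3(BJ)/def2-SVP, M06-2X/6-311+G(d,p)//B3LYP-D3(BJ)/def2-SVP raises the barrier, counted from the separated molecules, by 2.8 kcal/mol, both in electronic energy in the gas phase. Computed the same way, set against B3LYP-D3(BJ)/def2-SVP, PBE0-D3(BJ)/def2-TZVP//B3LYP-D3(BJ)/def2-SVP moves the barrier, counted from the separated molecules, by 0.5 kcal/mol, which counts as about the same, both in electronic energy in the gas phase.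

A shift is a difference, and the heights themselves are still to come. As computed, on the geometries optimised at B3LYP-D3(BJ)/def2-SVP, the saddle point's and those of the minima on both sides, the barrier in electronic energy above the separated molecules in the gas phase comes to 5.8 kcal/mol at B3LYP-D3(BJ)/def2-SVP, 8.6 kcal/mol at M06-2X/6-311+G(d,p) and 6.3 kcal/mol at PBE0-D3(BJ)/def2-TZVP.

One question remains: what reaction energy belongs to the step, from the separate molecules to the ring, at each level? The calculation puts the step at a reaction energy of -61.5 kcal/mol in electronic energy between the separate, relaxed molecules of the two sides at B3LYP-D3(BJ)/def2-SVP in the gas phase. Next comes a reaction energy of -61.9 kcal/mol in electronic energy between the separate, relaxed molecules of the two sides at M06-2X/6-311+G(d,p)//B3LYP-D3(BJ)/def2-SVP in the gas phase. Beside these stands a reaction energy of -67.5 kcal/mol in electronic energy between the separate, relaxed molecules of the two sides at PBE0-D3(BJ)/def2-TZVP//B3LYP-D3(BJ)/def2-SVP in the gas phase.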